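Start with the bonds that form and break, and keep this step in view: `C[C@@H]1CC[C@@]23[C@H](C)CC[C@@H](C[C@H]2[C@]2(C)C[C:2](=[O:1])[C@H]12)C3(C)C.[IrH+:3]<-1<-2<-3<-45(<-[NH:4](C)CC[O:6]5)<-[cH]5[cH]4[cH]3[cH]1[cH-]52>>C[C@@H]1CC[C@@]23[C@H](C)CC[C@@H](C[C@H]2[C@]2(C)C[C@H:2]([OH:1])[C@H]12)C3(C)C.[Ir+:3]<-1<-2<-3<-45([O:6]CC[N:4]5C)<-[cH]5[cH]4[cH-]1[cH]2[cH]53`. In the drawing C2-H3 and O1-H4 form, and Ir3-H3 and N4-H4 break. What happens here is a transfer of two hydrogens, one from iridium and one from nitrogen, to a carbonyl group. Read the labels with care, and you find H3 bonded to Ir3 and H4 bonded to N4 before anything moves. Both energies and geometries come from a neural network potential, OrbMol v2.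

What sits on the metal? The ligands on Ir3 at the start include cyclopentadienyl and an amino alkoxide. In the second of these, N4 carries a methyl group and H4, and a chain of two carbons runs from N4 to O6, closing a five-membered ring with Ir3. What charge does the complex carry? The charges drawn on the metal and on its ring cancel, and the complex is neutral. Now turn to the partner. Its carbon C2 sits in a four-membered ring, that ring is fused to a frame of carbon rings with methyl groups on it, and O1 is bonded to C2 alone. Do the two partners stay together, or do they part? The two molecules make up a single complex at the start and at the end. In the second drawn product, the five-membered ring around Ir3 is still there, and in the first, C2 has become an alcohol carbon.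

Where does H3 go? At the start Ir3-H3 is 1.58 Å, at the saddle point 1.86 Å. C2-H3 runs from 1.23 Å at the saddle to 1.10 Å at the end. And what about H4? N4-H4 passes from 1.02 Å at the start to 1.19 Å in the transition state. At the end O1-H4 reads 0.97 Å. What does the saddle point look like, then? At the saddle point the hydride lies nearer to carbon than to the metal but still bridges both, and the proton is on the move. No length is given for O1-H4 in the transition structure, where the method is less sure. How do the travelling atoms line up there? The angle Ir3-H3-C2 measures 137° at the saddle, and the angle N4-H4-O1 is 166° at the transition state. What happens to the carbonyl bond? O1-C2 reads 1.33 Å at the transition state, against 1.21 Å at the start and 1.42 Å at the end. And the ligand? At the start Ir3-N4 is 2.14 Å, at the saddle point 2.08 Å, at the end 1.94 Å, and Ir3-O6 moves from 2.04 Å at the start to 2.00 Å at the saddle and to 1.96 Å at the end.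

OrbMol v2 approximates ωB97M-V/def2-TZVPD; a small network taught at this level on like steps corrected its electronic energies. What does all this cost you in energy? Barriers count from the starting form, in gas-phase electronic energy. The step passes through a saddle point 25.0 kcal/mol above the start. The barrier starts from a single arrangement and conformer of the partners, and a lower one may exist. The end lies 8.3 kcal/mol above the start. That leaves an activation barrier of 16.7 kcal/mol for the way back. The electronic energies hold no zero-point energy, and a hydrogen moves in this step.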